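`COC(=O)C[N+:1](=[CH2:2])[O-:9].C[C:8]#[CH:3]`

Let us draw the ring on the board: C2, N1, O9, C8, C3, the five atoms in which everything happens. Three of them come from `COC(=O)C[N+:1](=[CH2:2])[O-:9]`, where N1 carries the formal positive charge, O9 the formal negative one, and C2 is a methylene end doubly bonded to N1. The nitrogen also holds the methylene arm that leads to the methyl ester group, and that arm stays as it is drawn. The other two atoms come from `C[C:8]#[CH:3]`: C3 is the end of the triple bond that bears hydrogen, C8 the end that bears the methyl group.

Now the product, `COC(=O)C[N:1]1[CH2:2][CH:3]=[C:8](C)[O:9]1`. We read off what the drawing demands. C2-C3 forms and O9-C8 forms, and these two new bonds close a five-membered ring. C2-N1 drops to a single bond. The triple bond between the two alkyne carbons is drawn as a double bond in the product, and the formal charges on nitrogen and oxygen are gone. The methyl group ends up on the ring carbon next to oxygen.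

So we have our questions. Where along the path does the transition state lie? How long are the two new bonds there, and what are their bond orders? How high is the barrier? And does the path run through in one go, or is there a stop on the way?

We need conventions in place ahead of the numbers: the bond orders are of Wiberg's kind, in the IAO basis and the charges are IAO charges. And for the energies, what follows is electronic energy at B3LYP-D3(BJ)/def2-SVP in the gas phase wherever nothing else is named, with each barrier counted from the complex of the two partners.

We walk from the reactant end and keep our eyes on the two gaps, carbon to carbon and oxygen to carbon. In the calculation, 2% into the stretch of the path in which the bonds change, the electronic energy at B3LYP-D3(BJ)/def2-SVP in the gas phase stands at 5.2 kcal/mol above the complex of the two partners; C2-C3 is 2.63 Å long (bond order 0.07), O9-C8 is 2.52 Å long (0.06).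

What do we look at next? The same two distances and their bond orders, now at the top of the profile. There, 36% into that stretch the energy stands at 12.8 kcal/mol; C2-C3 is 2.18 Å long (bond order 0.35), O9-C8 is 2.20 Å long (0.27).

On where the top lies, the transition state comes at 36% of the stretch of the path in which the bonds change, and judged by how far the bond changes have come, the transition state is early.

Beyond the top we ask where each new bond reaches its midpoint. For the carbon-carbon bond, C2-C3 is half changed at 46% of the stretch of the path in which the bonds change. For the oxygen-carbon bond, O9-C8 is half changed at 58% of that stretch.

As for a stop on the way, the path runs in one stage.

That leaves the height of the barrier, which we write at the bottom of the board at both levels. The path's own profile has a 12.8 kcal/mol barrier in electronic energy above the complex of the two partners at B3LYP-D3(BJ)/def2-SVP in the gas phase. A single-point energy on the same geometries yields a 15.9 kcal/mol barrier in electronic energy above the complex of the two partners at ωB97M-V/def2-TZVP//B3LYP-D3(BJ)/def2-SVP in the gas phase.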